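`CS(=O)(=O)/[CH:6]=[CH:4]/[CH:2]=[CH2:9].C[C:1]#[C:5]C#N>>CS(=O)(=O)[C@@H:6]1[CH:4]=[CH:2][CH2:9][C:1](C)=[C:5]1C#N`

`CC(=O)O/[CH:6]=[CH:4]/[CH:2]=[CH2:9].C[C:1]#[C:5]C#N>>CC(=O)O[C@H:6]1[CH:4]=[CH:2][CH2:9][C:1](C)=[C:5]1C#N`

The two reactions drawn here belong to one class: read from left to right, each is a Diels-Alder reaction with an alkyne as the dienophile.

One swap separates the two drawings: the group on C6 is a methylsulfonyl group, bound through sulfur, in the methylsulfonyl member, and an acetoxy group, bound through oxygen, in the acetoxy member. All the other atoms are drawn alike. Each member starts from an open-chain diene of four carbons, with double bonds C9-C2 and C4-C6 joined by the single bond C2-C4, and C9 as a bare methylene end. The partner is the same alkyne in both: triple bond C1-C5, a methyl group on C1, a cyano group on C5. Two bonds form, C9-C1 and C6-C5, and the drawing shows no bond breaking outright. C2-C4 rises to a double bond, C9-C2 and C4-C6 drop to single bonds, and C1-C5 drops from a triple to a double bond. Note for later: the changed group stands directly on C6, an atom of a new bond. Each product is a six-membered ring of C6, C4, C2, C9, C1 and C5. It holds the double bonds C2-C4 and C1-C5, with C9 as its methylene, and C6 bears one hydrogen and the changed group.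

For either member a barrier is the height above the separated molecules; one set of geometries, from B3LYP-D3(BJ)/def2-SVP, serves both kinds of energy, and the harmonic frequencies come from there too; the barriers are given at B3LYP-D3(BJ)/def2-SVP, in the gas phase, all of them; no lower barrier is named where the two lie within 1.0 kcal/mol; for the free energies every molecule counts as an ideal gas at 1 atm and 298.15 K; two freely moving molecules have become one body at the saddle point, which trades translation and rotation for vibration, and the free energy counts this trade where the electronic energy does not.

The barriers in electronic energy are 19.0 kcal/mol for the methylsulfonyl member and 12.0 kcal/mol for the acetoxy member: the two lie 7.0 kcal/mol apart, and the acetoxy member has the lower barrier.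

For the methylsulfonyl member the barrier in free energy is 32.3 kcal/mol, for the acetoxy member it is 26.7 kcal/mol; the gap is 5.6 kcal/mol, and the lower barrier is the acetoxy member's.

Between electronic energy and free energy the two barriers move by +13.3 kcal/mol (the methylsulfonyl member) and +14.7 kcal/mol (the acetoxy member); the gap, the acetoxy member's barrier less the methylsulfonyl member's, goes from -7.0 kcal/mol to -5.6 kcal/mol: a move of 1.4 kcal/mol.

Taking the counted pairs of the class together, 97 pairs of 133 reactions, a gap moves by 0.3 kcal/mol in the median where a barrier moves by 12.4 kcal/mol (sizes alone), and by 0.7 kcal/mol or less in eight pairs of ten; among the 62 pairs with a called gap in electronic energy the order is the same in free energy for 57, the other way round for none and too close to call for 5; this pair is one of those counted.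

With a further pair of the class in view, the gap in electronic energy carries over to free energy as it is, within 0.7 kcal/mol in eight cases of ten; a barrier by itself moves by 12.4 kcal/mol in the median, at least twice as far as a gap (0.3 kcal/mol); how true the harmonic treatment is lies outside these numbers.

This pair's gap moves by 1.4 kcal/mol, beyond the allowance of 0.7 kcal/mol; and the order stands: the lower barrier is the acetoxy member's in electronic energy and in free energy.

How often such an estimate holds was counted on some computed cases of the class; for further cases it may hold less often.

With the geometries unchanged, a better level, ωB97M-V/def2-TZVP, gives electronic barriers of 27.0 kcal/mol for the methylsulfonyl member and 19.0 kcal/mol for the acetoxy member.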